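The question is how high the barrier of the step `[H]/N=C\[C:6](C)(/[CH:5]=N/[H])[CH2:2][O:1]C>>[H]/N=C\[C:6](C)=[CH2:2].[H]/N=[CH:5]/[O:1]C` stands and what its transition state looks like.

The forecaster could see the structures, the bonds that change, the level and the medium; it could see no number of the calculation. In the reactant C6 bears a methyl group, an imine carbon, the second imine carbon C5 and the methylene carbon C2, and C2 is bonded to the methoxy oxygen O1. The drawn structures state the changes: C5-C6 breaks, O1-C2 breaks, C5-O1 forms, and C6-C2 rises to a double bond. The reacting atoms C5, C6, C2 and O1 form a ring of four atoms at the transition state, and the products are `[H]/N=C\C(=C)C` and `[H]/N=C/OC`.

The forecaster reasoned that this four-center fragmentation would be a pericyclic step forbidden in a suprafacial fashion. It expected such a step to carry a barrier that only strong zwitterionic character could ease. The imine on C5 should help somewhat because the nitrogen lone pair would stabilise positive character developing on C5. The second imine and the methyl group on C6 should delocalise negative or radical character developing on C6. The forecaster thought the methoxy oxygen a reasonable migrating group because it would keep both lone pairs through the shift. Even so the forecaster expected a four-membered arrangement with two bonds stretched at once to keep the barrier up. For the geometry, the forecaster reasoned that C5-C6 would have to be largely severed for oxygen to bind to C5. That bond should therefore be stretched considerably. The forecaster thought O1-C2 would be stretched less because the forming double bond between C6 and C2 would help it. The forecaster pictured both bond breakings as roughly equally advanced and the bond formation as partly developed. It concluded that the transition state would be central.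

Now to the calculation. The level is ωB97M-V/def2-TZVP//B3LYP-D3(BJ)/def2-SVP in the gas phase and the energies are given in electronic energy, unless something else is named; a barrier is counted from the minimum at the reactant end of the path. For the step as a whole the calculation finds a reaction energy of 4.5 kcal/mol in electronic energy between the minima at the two ends of the path at ωB97M-V/def2-TZVP//B3LYP-D3(BJ)/def2-SVP in the gas phase. To reach the saddle point the molecule has to pass a 69.5 kcal/mol barrier in electronic energy above the minimum at the reactant end of the path at ωB97M-V/def2-TZVP//B3LYP-D3(BJ)/def2-SVP in the gas phase. The blind forecast of 55.0 kcal/mol for the barrier in electronic energy above the minimum at the reactant end of the path at ωB97M-V/def2-TZVP//B3LYP-D3(BJ)/def2-SVP in the gas phase came out 14.5 kcal/mol too low.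

The optimised saddle point has a single imaginary frequency of 471i cm-1, and the path runs in one stage. Take the carbon-carbon bond that breaks: the structures hold a C5-C6 distance of 1.52 Å at the reactant end of the path and a C5-C6 distance of 2.15 Å at the transition state. The forecast of 2.20 Å for C5-C6 came out 0.05 Å too long, which counts as a hit. On the oxygen side of the ring, the bond to the methylene carbon has an O1-C2 distance of 1.41 Å at the reactant end of the path and an O1-C2 distance of 1.60 Å at the transition state. For that bond, the forecast of 1.90 Å for O1-C2 came out 0.30 Å too long. The forming bond has a C5-O1 distance of 1.56 Å and a C5-O1 distance of 1.34 Å at the product end of the path.

How far each bond has come is a matter of bond orders, and by bond order is meant the Wiberg bond order in the IAO basis, by charge the IAO charge, at B3LYP-D3(BJ)/def2-SVP. The saddle point carries a C5-O1 bond order of 0.70 at the transition state, a C5-C6 bond order of 0.33 and an O1-C2 bond order of 0.67. The remaining ring bond shows a C6-C2 bond order of 1.13. In terms of progress, C5-O1 has made 63% of its change in bond order, and C5-C6 has made 66% of its change in bond order. O1-C2 has made 30% of its change in bond order. C5-C6 and C5-O1 are about equally far along at the transition state, and at the transition state, O1-C2 is less advanced than C5-C6. The two bond breakings are thus less evenly advanced than the forecaster pictured. Of the stretching of the three forming and breaking bonds in the imaginary mode, C5-C6 makes up 41%, and of the stretching of the three forming and breaking bonds in the imaginary mode, O1-C2 makes up 40%. The three forming and breaking bonds have made 53% of their change in bond order on average at the transition state, with a synchronicity of 0.78 at the transition state. On the look of the transition state, the blind forecast that the transition state would be central holds: this is a central transition state.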